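`COC[C:8]#[N+:5][CH2-:6].COC(=O)[C:9]#[N:1]`

Two bonds have to be made, C8-C9 and C6-N1, and no bond has to break outright, in `COC[C:8]#[N+:5][CH2-:6].COC(=O)[C:9]#[N:1]>>COC[C:8]1=[N:5][CH2:6][N:1]=[C:9]1C(=O)OC`. As drawn, from left to right, this step is a 1,3-dipolar cycloaddition of a nitrile ylide to a cyano group. Partner A is `[CH2-:6][N+:5]#[C:8]COC`, which bears N5, C6 and C8, and partner B is `COC(=O)[C:9]#[N:1]`, which bears N1 and C9. The cyano bond C9-N1, triple on the left, drops to a double bond on the right, and so does the ylide's C8-N5 triple bond. Now for what sits around the reacting atoms. C6 is a bare methylene end with a formal negative charge, bonded to N5, which has a formal positive charge. C8 carries a methoxymethyl group, and C9 carries the ester group. N1 carries nothing at all. The product `COCC1=NCN=C1C(=O)OC` holds a five-membered ring.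

A synthetic chemist wants a few things from this drawing. How far have the two new bonds come at the saddle point? Which partner hands electrons to the other? What does it cost to bend each partner into shape, how high is the climb, and where does the step end?

The optimised saddle point has lengths of 2.23 Å for C8-C9 and 2.39 Å for C6-N1 at the transition state. For comparison, the finished ring has C8-C9 measuring 1.50 Å at the product end of the path and C6-N1 measuring 1.45 Å. To put progress on a scale, note that the bond orders are of Wiberg's kind, in the IAO basis and the charges are IAO charges, at B3LYP-D3(BJ)/def2-SVP. The new bonds show a C8-C9 bond order of 0.26 at the transition state and a C6-N1 bond order of 0.23. The bonds already in place show a C9-N1 bond order of 2.58 and a C6-N5 bond order of 1.52. At the transition state, C8-C9 and C6-N1 are about equally far along, with a synchronicity of 0.93 at the transition state. The two forming bonds have made 23% of their change in bond order on average at the transition state, and the transition state is early. Along the whole route, the path runs in one stage.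

Next, the direction of electron flow. In the calculation, partner A has given up 0.23 e of charge at the transition state, and partner B has taken up 0.23 e of charge at the transition state. Turning to the orbitals, the gap from the HOMO of partner A to the LUMO of partner B at B3LYP-D3(BJ)/def2-SVP, 3.4 eV, is smaller than the gap from the HOMO of partner B to the LUMO of partner A at B3LYP-D3(BJ)/def2-SVP, 8.6 eV.

Now the energies: unless the sentence names something else, read every energy as free energy (low modes after Grimme, 1 atm) at ωB97M-V/def2-TZVP on geometries from B3LYP-D3(BJ)/def2-SVP in the gas phase and every barrier as measured from the separated molecules. On the price of bending, the electronic distortion energy of partner B at B3LYP-D3(BJ)/def2-SVP in the gas phase, 5.4 kcal/mol, is smaller than that of partner A, 12.4 kcal/mol. The two bent partners then meet with an electronic interaction energy of -18.5 kcal/mol between the two distorted partners at the transition state at B3LYP-D3(BJ)/def2-SVP in the gas phase.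

How high is the climb? The calculation gives a barrier that comes to 16.3 kcal/mol above the separated molecules, in free energy (low modes after Grimme, 1 atm) at ωB97M-V/def2-TZVP//B3LYP-D3(BJ)/def2-SVP in the gas phase. The step ends with a reaction energy of -51.4 kcal/mol between the separate, relaxed molecules of the two sides, in free energy (low modes after Grimme, 1 atm) at ωB97M-V/def2-TZVP//B3LYP-D3(BJ)/def2-SVP in the gas phase.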